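I start from the ring of five reacting atoms at the saddle point of `C[S@@:5](=O)[O:3][CH2:8][C:4]#[C:7]CC#N>>C[S@@:5](=O)(=[O:3])[C:7](CC#N)=[C:4]=[CH2:8]`. The ring runs S5, O3, C8, C4, C7 and back to S5.

Now I read the drawing atom by atom. On the left, S5 carries a methyl group, an oxo oxygen and O3. O3 is joined to the methylene carbon C8. C8 is joined to C4, and C4 is triple-bonded to C7. C7 carries a cyanomethyl chain. On the right, O3 is still on S5, drawn double, and S5 now holds C7. So C7-S5 forms. C8-O3 breaks. C4-C8 rises to a double bond. O3-S5 rises to a double bond. C7-C4 is drawn triple on the left and double on the right. The cyano group is drawn alike on both sides. The step drawn here, read from left to right, is a [2,3] rearrangement of a propargyl sulfinate to an allenyl sulfone.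

Now the geometry. I take the saddle point and the minima on both sides as optimised at B3LYP-D3(BJ)/def2-SVP, in gas phase. Those structures stay put for everything below, and every other level is a single point on them. That leaves three questions. How high is the barrier at the geometry's own level? What does each other level do to it? And what is the reaction energy at each level? Unless the sentence names something else, read every energy as electronic energy at B3LYP-D3(BJ)/def2-SVP in the gas phase and every barrier as measured from the reactant at its lowest located minimum.

I settle the shifts first. The dispersion term comes up on the geometry's own basis set: at B3LYP-D3(BJ)/def2-SVP, in electronic energy, the D3(BJ) dispersion term lowers the barrier, counted from the reactant at its lowest located minimum, by 3.9 kcal/mol. Now I turn to a level on another basis set. There, in electronic energy in the gas phase, the change from B3LYP-D3(BJ)/def2-SVP to B3LYP/6-31G(d)//B3LYP-D3(BJ)/def2-SVP raises the barrier, counted from the reactant at its lowest located minimum, by 1.1 kcal/mol (this shift includes the effect of dropping the dispersion correction). One more level stands on that basis set. For it, in electronic energy in the gas phase, the change from B3LYP-D3(BJ)/def2-SVP to M06-2X/6-31G(d)//B3LYP-D3(BJ)/def2-SVP raises the barrier, counted from the reactant at its lowest located minimum, by 1.3 kcal/mol. The last level has a basis set of its own. Here, in electronic energy in the gas phase, the change from B3LYP-D3(BJ)/def2-SVP to ωB97M-V/def2-TZVP//B3LYP-D3(BJ)/def2-SVP lowers the barrier, counted from the reactant at its lowest located minimum, by 5.6 kcal/mol.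

Now the barriers themselves, in the same order. I begin at the geometry's own level, where the step has a barrier that comes to 30.0 kcal/mol above the reactant at its lowest located minimum, in electronic energy at B3LYP-D3(BJ)/def2-SVP in the gas phase. Next I note a barrier that comes to 33.9 kcal/mol above the reactant at its lowest located minimum, in electronic energy at B3LYP/def2-SVP//B3LYP-D3(BJ)/def2-SVP in the gas phase. Then the step shows a barrier that comes to 31.1 kcal/mol above the reactant at its lowest located minimum, in electronic energy at B3LYP/6-31G(d)//B3LYP-D3(BJ)/def2-SVP in the gas phase. Beside it I set a barrier that comes to 31.3 kcal/mol above the reactant at its lowest located minimum, in electronic energy at M06-2X/6-31G(d)//B3LYP-D3(BJ)/def2-SVP in the gas phase. The last of the five is a barrier that comes to 24.4 kcal/mol above the reactant at its lowest located minimum, in electronic energy at ωB97M-V/def2-TZVP//B3LYP-D3(BJ)/def2-SVP in the gas phase.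

The third question concerns the two ends of the path. I keep the same order of levels. I begin with a reaction energy that comes to -2.3 kcal/mol between the reactant and the product, each at its lowest located minimum, in electronic energy at B3LYP-D3(BJ)/def2-SVP in the gas phase. Next I note a reaction energy that comes to 1.4 kcal/mol between the reactant and the product, each at its lowest located minimum, in electronic energy at B3LYP/def2-SVP//B3LYP-D3(BJ)/def2-SVP in the gas phase. Then the step shows a reaction energy that comes to -3.6 kcal/mol between the reactant and the product, each at its lowest located minimum, in electronic energy at B3LYP/6-31G(d)//B3LYP-D3(BJ)/def2-SVP in the gas phase. Beside it I set a reaction energy that comes to -2.9 kcal/mol between the reactant and the product, each at its lowest located minimum, in electronic energy at M06-2X/6-31G(d)//B3LYP-D3(BJ)/def2-SVP in the gas phase. The last of the five is a reaction energy that comes to -15.0 kcal/mol between the reactant and the product, each at its lowest located minimum, in electronic energy at ωB97M-V/def2-TZVP//B3LYP-D3(BJ)/def2-SVP in the gas phase.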